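`C[c:6]1[n:4][n:5](-c2cccc(F)c2)[c:1](=O)[o:3]1`

The bonds that have to change are named by the atom labels C1, O3, C6, N4 and N5 in `C[c:6]1[n:4][n:5](-c2cccc(F)c2)[c:1](=O)[o:3]1>>C[C:6]#[N+:4][N-:5]c1cccc(F)c1.O=[C:1]=[O:3]`. The step drawn here, read from left to right, is a loss of carbon dioxide from a 1,3,4-oxadiazol-2(3H)-one to a nitrile imine.

The reactant `C[c:6]1[n:4][n:5](-c2cccc(F)c2)[c:1](=O)[o:3]1` is a five-membered ring of the atoms C1, O3, C6, N4 and N5, joined in that order, with N5 bonded back to C1. C1 is the carbonyl carbon of the ring: it carries a doubly bonded oxygen outside the ring and has single bonds to O3 and N5. C6 carries a methyl group and stands between O3 and N4, with a drawn double bond to N4. N5 is the substituted nitrogen: it carries a fluorophenyl group, with the fluorine meta to the point of attachment. N4 carries no substituent; its neighbours are C6 and N5.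

Two ring bonds break, C6-O3 and N5-C1. That cuts the ring into two fragments: C1 and O3 with the carbonyl oxygen on one side, and C6, N4 and N5 with their methyl and fluorophenyl groups on the other. In the small fragment, `O=[C:1]=[O:3]`, C1-O3 rises to a double bond, and C1 now bears two double bonds to oxygen. The large fragment, `C[C:6]#[N+:4][N-:5]c1cccc(F)c1`, is an open chain with a drawn triple bond between C6 and N4, a formal plus charge on N4 and a formal minus charge on N5.

In this class one molecule passes through the saddle point; level, geometries and harmonic frequencies: B3LYP-D3(BJ)/def2-SVP, gas phase; both barriers count from the reactant at its lowest located minimum. Zero-point energy is what a molecule's vibrations keep at absolute zero; a barrier takes in its change from starting point to saddle point. A correction of -3.6 kcal/mol leads from 53.9 kcal/mol in electronic energy to 50.3 kcal/mol with zero-point energy. 83 reactions counted for the class: a median correction of -3.3 kcal/mol, four in five between -3.6 kcal/mol and -3.0 kcal/mol. Among these reactions a correction of -3.3 kcal/mol brought the electronic barrier to the one with zero-point energy, within a margin of 0.3 kcal/mol, in at least four cases in five. Here: 53.9 kcal/mol less 3.3 kcal/mol leaves 50.6 kcal/mol, against 50.3 kcal/mol computed: 0.3 kcal/mol apart, inside the margin.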